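`CC(C)O[C:10](=[O:7])[CH:1]=[C:6]=[O:5].FC(F)(F)[CH:2]=[O:9]`

Notes to self on this step. C10 bears the isopropoxy group and the carbonyl oxygen O7, and C1 is a lone CH linking C10 to the ketene carbon C6, which holds O5. On the partner, C2 bears the trifluoromethyl group and a hydrogen and is double-bonded to O9.

As drawn: `CC(C)O[C:10](=[O:7])[CH:1]=[C:6]=[O:5].FC(F)(F)[CH:2]=[O:9]>>CC(C)O[C:10]1=[CH:1][C:6](=[O:5])[O:9][C@@H:2](C(F)(F)F)[O:7]1`.

As drawn, from left to right, this step is a [4+2] cycloaddition of an alpha-oxoketene with a carbonyl compound to a 1,3-dioxin-4-one.

New bonds form at O7-C2 and C6-O9. C2-O9 drops to a single bond, O7-C10 drops to a single bond, C1-C6 drops to a single bond, and C10-C1 rises to a double bond. The product holds a six-membered ring.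

How would this look from the structures alone? The forecaster pictured C6 as strongly electrophilic. It reasoned that O9 would attack C6 in the plane of the ketene. O7 was expected to act as a lone-pair donor closing onto C2. The trifluoromethyl group should make that closure easy, and the isopropoxy group should mildly raise the reactivity. The forecaster expected a nearly planar transition state with little distortion to keep the barrier down. For the energy of reaction, the forecaster argued that two pi bonds would be traded for two sigma bonds. It expected the high-energy ketene and the fluorinated aldehyde to make the step clearly downhill.

Now the calculation. Barriers are counted from the separated molecules; unless something else is named they are given in electronic energy, in the gas phase, at ωB97M-V/def2-TZVP//B3LYP-D3(BJ)/def2-SVP.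

The saddle point stands at a barrier in electronic energy above the separated molecules at ωB97M-V/def2-TZVP//B3LYP-D3(BJ)/def2-SVP in the gas phase that comes to 4.2 kcal/mol.

The blind forecast of 9.0 kcal/mol for the barrier in electronic energy above the separated molecules at ωB97M-V/def2-TZVP//B3LYP-D3(BJ)/def2-SVP in the gas phase was 4.8 kcal/mol too high.

Now up the ladder of energy kinds. The next rung is a barrier in electronic energy with zero-point energy above the separated molecules at ωB97M-V/def2-TZVP//B3LYP-D3(BJ)/def2-SVP in the gas phase that comes to 6.0 kcal/mol. Then comes a barrier in enthalpy above the separated molecules at ωB97M-V/def2-TZVP//B3LYP-D3(BJ)/def2-SVP in the gas phase that comes to 5.3 kcal/mol.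

The free energy rung brings a barrier in free energy (harmonic, 1 atm) above the separated molecules at ωB97M-V/def2-TZVP//B3LYP-D3(BJ)/def2-SVP in the gas phase that comes to 20.0 kcal/mol. The low modes get their own treatment in a barrier in free energy (low modes after Grimme, 1 atm) above the separated molecules at ωB97M-V/def2-TZVP//B3LYP-D3(BJ)/def2-SVP in the gas phase that comes to 20.6 kcal/mol.

The standard state of a free energy for dissolved molecules is the fixed concentration at which every species is counted, in place of a fixed gas pressure.

That reference gives a barrier in free energy (harmonic, 1 M) above the separated molecules at ωB97M-V/def2-TZVP//B3LYP-D3(BJ)/def2-SVP in the gas phase that comes to 18.1 kcal/mol. With the low-mode treatment as well, the calculation arrives at a barrier in free energy (low modes after Grimme, 1 M) above the separated molecules at ωB97M-V/def2-TZVP//B3LYP-D3(BJ)/def2-SVP in the gas phase that comes to 18.7 kcal/mol.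

Where does the step lead?

The step has a reaction energy of -20.5 kcal/mol in electronic energy between the separate, relaxed molecules of the two sides at ωB97M-V/def2-TZVP//B3LYP-D3(BJ)/def2-SVP in the gas phase.

The blind forecast of -30.0 kcal/mol for the reaction energy in electronic energy between the separate, relaxed molecules of the two sides at ωB97M-V/def2-TZVP//B3LYP-D3(BJ)/def2-SVP in the gas phase was 9.5 kcal/mol too low.

The path has a reaction energy of -14.5 kcal/mol in electronic energy between the minima at the two ends of the path at ωB97M-V/def2-TZVP//B3LYP-D3(BJ)/def2-SVP in the gas phase.

The calculation also has a reaction energy of -15.2 kcal/mol in electronic energy between the minima at the two ends of the path at B3LYP-D3(BJ)/def2-SVP in the gas phase.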